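Take the ring of atoms in which the bonds change, and read it off the reaction as drawn: `[CH:2]#[N+:4][O-:1].CCN(C)[C:3]#[N:8]>>CCN(C)[c:3]1[o:1][n:4][cH:2][n:8]1`. Which atoms are they? O1, N4 and C2 come from one molecule, C3 and N8 from the other, and at the saddle point these reacting atoms form a ring of five atoms.

Now look at each structure in turn. On the left you have `[CH:2]#[N+:4][O-:1]`: C2 is joined by a triple bond to N4, and N4 is joined by a single bond to O1. N4 carries a formal plus charge and O1 a formal minus charge. The second molecule is `CCN(C)[C:3]#[N:8]`, with a triple bond between C3 and N8. On the right stands `CCN(C)[c:3]1[n:8][cH:2][n:4][o:1]1`, one molecule in which O1, N4, C2, N8 and C3 are tied into a closed ring. As drawn, from left to right, this step is a 1,3-dipolar cycloaddition of a nitrile oxide to a nitrile.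

What happens between the two sides? Two bonds form. C2-N8 joins the carbon end of the nitrile oxide to the nitrogen end of the nitrile, and O1-C3 joins the oxygen end of the nitrile oxide to the carbon of the nitrile. Which bonds break, as drawn? None: every atom of the ring keeps its old neighbour. C2-N4 and N8-C3, each drawn triple on the left, are ring bonds on the right, and N4-O1 is a ring bond there as well. The formal charges on N4 and O1 are gone from the drawn product. In the ring, C2 now stands between N4 and N8, and C3 between O1 and N8, so N8 is bonded to both carbons.

And what do the reacting atoms bear? C2 carries one hydrogen, and it keeps that hydrogen in the product. C3 carries an amino nitrogen, and that nitrogen bears one ethyl group and one methyl group. The same amino group stands on C3 in the product, next to O1 and N8. O1, N4 and N8 carry no substituent on either side.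

How much of the change in C2-N8 and O1-C3 has happened at the saddle point?

A bond's progress is the share made of its change in Wiberg bond order from end to end of the path; the energies, electronic, in the gas phase, at B3LYP-D3(BJ)/def2-SVP, count from the complex of the two partners. This step's barrier is 17.5 kcal/mol and its reaction energy -56.6 kcal/mol. The saddle point has C2-N8 at 1.98 Å (bond order 0.34) and O1-C3 at 2.53 Å (bond order 0.14). There the two forming bonds have come 20% of their way on the mean; in its class, 59 steps computed alike, the median is 21% and eight of ten lie between 19% and 23%: this step lies at the lower edge of that span, within a point of its end. Up to a reaction energy of -52.5 kcal/mol, their median, these steps make up the more downhill half, with saddle points at a median of 20%; the other half at 22%: in this class the bonds have come less far at the saddle points of the more downhill steps; this step is of the more downhill half. From class to class: of the 154 classes computed alike, the third whose median reaction energies are the most downhill (-108.0 kcal/mol to -35.0 kcal/mol) has its classes' saddle points at a median of 26%, the middle third 39%, the third at the uphill end (-10.0 kcal/mol to +38.3 kcal/mol) 51%; this step's class, at -52.5 kcal/mol, is of the first third; for related steps textbooks know this direction, the more downhill the earlier the saddle point, as the Hammond postulate. On a next step of this step's class allow for 2 points to either side of the class's median: eight of ten or more of its steps lie within that; less far the more downhill that next step is.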